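What can be read off the drawing before any number is trusted? In `COC(=O)[N-:8][N+:1](C)=[CH2:6]` the nitrogen N1 carries a methyl group and a positive charge, N8 carries a negative charge and a methoxycarbonyl group, and C6 is a bare methylene end doubly bonded to N1. In `c1coc(C[C:5]#[CH:4])n1` the triple bond joins C4, which bears a hydrogen, to C5, which bears a methylene arm ending in an oxazole ring.

Which atoms can pair up? C6 and N8 are the two ends that must reach the alkyne carbons, and the alkyne can be offered either way round. One way is drawn as `COC(=O)[N-:8][N+:1](C)=[CH2:6].c1coc(C[C:5]#[CH:4])n1>>COC(=O)[N:8]1[N:1](C)[CH2:6][CH:4]=[C:5]1Cc1ncco1`: C6-C4 forms and N8-C5 forms, and this path goes by the name substituted carbon at nitrogen. The other way is `COC(=O)[N-:8][N+:1](C)=[CH2:6].c1coc(C[C:5]#[CH:4])n1>>COC(=O)[N:8]1[N:1](C)[CH2:6][C:5](Cc2ncco2)=[CH:4]1`: C6-C5 forms and N8-C4 forms, and this path goes by the name substituted carbon at carbon. In both, C6-N1 drops to a single bond and C4-C5 drops to a double bond.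

What might separate the two paths? The forecaster reasoned that N8 would be the nucleophilic end of the dipole and C6 the electrophilic end. It reasoned that C4 would be the better acceptor site and C5 the more nucleophilic carbon of the alkyne, which is probably mistaken, since in such an alkyne the terminal carbon, here C4, is usually the more nucleophilic one. On that premise, the forecaster judged that N8 with C4 and C6 with C5 would be the electronically matched pairing. The forecaster thought that the oxazole arm on C5 would press against the ester group on N8 if those two atoms bonded. The forecaster expected that the substituted carbon at carbon path would have the lower barrier, and it guessed a size for the gap.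

The level is ωB97M-V/def2-TZVP//B3LYP-D3(BJ)/def2-SVP in the gas phase, the energies are given in electronic energy and a barrier is counted from the separated molecules, unless something else is named. The blind forecast that the substituted carbon at carbon path would have the lower barrier does not hold: the barrier in electronic energy above the separated molecules at ωB97M-V/def2-TZVP//B3LYP-D3(BJ)/def2-SVP in the gas phase on the substituted carbon at carbon path, 5.7 kcal/mol, is higher than that on the substituted carbon at nitrogen path, 4.2 kcal/mol. As for the size of the separation, the blind forecast of 2.5 kcal/mol for the gap by which the substituted carbon at carbon path would lie below the other, both barriers taken in electronic energy above the separated molecules at ωB97M-V/def2-TZVP//B3LYP-D3(BJ)/def2-SVP in the gas phase, came out 4.0 kcal/mol too large.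

What do the saddle points look like? Bond orders are Wiberg bond orders in the IAO basis, at B3LYP-D3(BJ)/def2-SVP. The optimised geometry has C6-C4 at 2.24 Å and N8-C5 at 2.34 Å at the transition state of the substituted carbon at nitrogen path. C6-C4 has covered 29% of the way to its product bond order, and N8-C5 has covered 20% of the way to its product bond order.

What of the rival saddle point? The calculation places C6-C5 at 2.33 Å and N8-C4 at 2.21 Å at the transition state of the substituted carbon at carbon path. C6-C5 has covered 27% of the way to its product bond order, and N8-C4 has covered 24% of the way to its product bond order. Are these two bonds in balance? At the transition state of the substituted carbon at carbon path, C6-C5 and N8-C4 are about equally far along. Where do the saddle points stand between the start of each path and its end? The transition state is early in both paths.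

Which path do the computed barriers single out? The substituted carbon at nitrogen path is favoured over the substituted carbon at carbon path, of the paths computed. The separation needs its figure: the barrier in electronic energy above the separated molecules at ωB97M-V/def2-TZVP//B3LYP-D3(BJ)/def2-SVP in the gas phase of the substituted carbon at nitrogen path lies 1.5 kcal/mol below that of the substituted carbon at carbon path.

The finished rings deserve the same scrutiny. The reaction energy in electronic energy between the separate, relaxed molecules of the two sides at ωB97M-V/def2-TZVP//B3LYP-D3(BJ)/def2-SVP in the gas phase on the substituted carbon at carbon path, -68.0 kcal/mol, is higher than that on the substituted carbon at nitrogen path, -70.3 kcal/mol.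

A sceptic still asks what the barriers look like at the level that produced the geometries. The barrier in electronic energy above the separated molecules at B3LYP-D3(BJ)/def2-SVP in the gas phase on the substituted carbon at carbon path, 0.2 kcal/mol, is higher than that on the substituted carbon at nitrogen path, -2.4 kcal/mol.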